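`Br/[CH:8]=[CH:2]/[CH:7]=[CH2:1].O=[N+]([O-])[C:9]#[C:5]C(F)(F)F`

The bonds C1-C5 and C8-C9 have to be made in `Br/[CH:8]=[CH:2]/[CH:7]=[CH2:1].O=[N+]([O-])[C:9]#[C:5]C(F)(F)F>>O=[N+]([O-])[C:9]1=[C:5](C(F)(F)F)[CH2:1][CH:7]=[CH:2][C@H:8]1Br`. The step drawn here, read from left to right, is a Diels-Alder reaction with an alkyne as the dienophile.

On the left stand two molecules. One is a bromodiene, `[CH2:1]=[CH:7]/[CH:2]=[CH:8]/Br`, an open chain of four carbons running C1, C7, C2, C8, with double bonds C1-C7 and C2-C8 and a single bond C7-C2 between them. C1 is a methylene end; C8 carries one hydrogen and the bromine, and the bromine is drawn trans to C7 across C2-C8. The other is `O=[N+]([O-])[C:9]#[C:5]C(F)(F)F`, an alkyne with the triple bond C5-C9; C9 carries the nitro group and C5 the trifluoromethyl group. On the right stands one molecule, `O=[N+]([O-])[C:9]1=[C:5](C(F)(F)F)[CH2:1][CH:7]=[CH:2][C@H:8]1Br`, a six-membered carbon ring. C1-C5 is a new bond, joining the methylene end to the carbon with the trifluoromethyl group, and C8-C9 is a new bond, joining the bromine-bearing carbon to the nitro-bearing carbon. C1-C7 drops to a single bond, C2-C8 drops to a single bond, and C7-C2 rises to a double bond. C5-C9 is a double bond on this side, its third bond gone. C8 is now a stereocentre, with one configuration drawn.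

A reaction energy is the difference between the separate, relaxed molecules of the two sides; all energies are electronic energies in the gas phase; the two levels differ in how the energy is computed, not in the structures: the geometries are those of B3LYP-D3(BJ)/def2-SVP. This step's reaction energy reads -86.7 kcal/mol at B3LYP-D3(BJ)/def2-SVP and -78.0 kcal/mol at B3LYP-D3(BJ)/def2-TZVP; that is a shift of +8.7 kcal/mol. For this class (393 counted steps), the shift has its median at +7.1 kcal/mol; +5.3 kcal/mol to +9.3 kcal/mol holds eight of ten; this step is not among those counted; it lies inside that span. As to a further step of the class, add 7.1 kcal/mol to its reaction energy at B3LYP-D3(BJ)/def2-SVP to estimate the one at B3LYP-D3(BJ)/def2-TZVP; 2.2 kcal/mol is the margin (how far that span reaches from its median); the margin tells how well the one level can stand in for the other in this class, not how accurate either is. This step by the rule: -86.7 kcal/mol plus 7.1 kcal/mol comes to -79.6 kcal/mol, against -78.0 kcal/mol at B3LYP-D3(BJ)/def2-TZVP; the two values lie 1.6 kcal/mol apart, inside the margin; the rule aside, 8.7 kcal/mol separates the value at B3LYP-D3(BJ)/def2-SVP from the value at B3LYP-D3(BJ)/def2-TZVP.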